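The forecaster saw the drawing `CC[N:1]=[N+:7]=[N-:9].C[C:6]#[C:4]c1ncco1>>CC[n:1]1[n:7][n:9][c:4](-c2ncco2)[c:6]1C`, together with the bonds that change, the level and the medium. Every number of the calculation stayed hidden from it. The step drawn here, read from left to right, is a 1,3-dipolar cycloaddition of an azide to an alkyne. Partner A is `CC[N:1]=[N+:7]=[N-:9]`, which bears N1, N7 and N9, and partner B is `C[C:6]#[C:4]c1ncco1`, which bears C4 and C6.

What can anyone read off the drawing? On partner B, C4 carries the oxazole ring and C6 carries a methyl group, while on partner A, N1 carries the ethyl group. In the product N1 is joined to C6 and N9 is joined to C4. These are the two bonds that form, and N1, N7, N9, C4 and C6 make up a new ring of five atoms.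

What can be reasoned from that alone? The forecaster reasoned that the oxazole ring should draw on the alkyne and, mistakenly, that this should leave C4 the more electrophilic end; with an acceptor on C4, that end is the far carbon, C6. The forecaster expected the terminal nitrogen N9 to bond to C4 ahead of the other pair. The ethyl group on N1 was thought to make the N1-C6 contact lag. So the forecaster expected N9-C4 to be the shorter contact at the transition state and N1-C6 the longer one, each with a figure of its own. The forecaster judged an internal alkyne with a conjugating ring to be less reactive than a terminal one. It thought an alkyl azide would bring no activation either. From this the forecaster inferred a definite figure for the barrier above the weakly bound complex. The forecaster expected a strongly exothermic step, and it reasoned that the transition state should be early, with both forming bonds still long.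

What has to be known first is where the new bonds stand. For the closed ring, the optimised structure has an N1-C6 distance of 1.36 Å at the product end of the path and an N9-C4 distance of 1.37 Å. Turning to the saddle point, the calculation has an N1-C6 distance of 2.19 Å at the transition state. The forecast of 2.30 Å for N1-C6 came out 0.11 Å too long, which counts as a hit. Across the forming ring the other contact has an N9-C4 distance of 2.24 Å. The forecast of 2.15 Å for N9-C4 came out 0.09 Å too short, which counts as a hit. Set side by side, N9-C4 at the transition state, 2.24 Å, is longer than N1-C6, 2.19 Å.

Distances alone leave a question open. The bond orders are of Wiberg's kind, in the IAO basis and the charges are IAO charges, at B3LYP-D3(BJ)/def2-SVP. How far have the bonds come by that measure? The saddle point holds a bond order of 0.27 for N1-C6 at the transition state and a bond order of 0.27 for N9-C4. Within the partners' own frameworks the calculation has a bond order of 1.45 for N1-N7, a bond order of 2.16 for N7-N9 and a bond order of 2.40 for C6-C4. The two forming bonds have made 21% of their change in bond order on average; the blind forecast that the transition state would be early holds: the transition state is early. N1-C6 and N9-C4 are about equally far along at the transition state, with a synchronicity of 0.98 at the transition state. Does the path pause on the way? The path runs in one stage, and along the path N9-C4 and N1-C6 change together.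

How much charge crosses between the partners at that point? Partner A has given up 0.04 e of charge at the transition state, and partner B has taken up 0.04 e of charge at the transition state. Which frontier pair stands closer? The gap from the HOMO of partner B to the LUMO of partner A at B3LYP-D3(BJ)/def2-SVP, 5.7 eV, is smaller than the gap from the HOMO of partner A to the LUMO of partner B at B3LYP-D3(BJ)/def2-SVP, 6.0 eV.

The energy is what remains to be asked about. The level is ωB97M-V/def2-TZVP//B3LYP-D3(BJ)/def2-SVP in the gas phase and the energies are given in electronic energy, unless something else is named; a barrier is counted from the complex of the two partners. Across the whole path the calculation arrives at a reaction energy of -73.7 kcal/mol in electronic energy between the minima at the two ends of the path at ωB97M-V/def2-TZVP//B3LYP-D3(BJ)/def2-SVP in the gas phase. Does a continuum medium shift the climb? Going from the gas phase to the SMD (solvation model based on density) continuum model of acetonitrile at B3LYP-D3(BJ)/def2-SVP, in electronic energy, moves the barrier, counted from the complex of the two partners, by 0.8 kcal/mol, which counts as about the same. And how high is the climb itself, method by method? Keeping the structures of the saddle point and of the minima on both sides as B3LYP-D3(BJ)/def2-SVP gave them, the barrier in electronic energy above the complex of the two partners in the gas phase is 21.6 kcal/mol at B3LYP-D3(BJ)/def2-SVP, 20.5 kcal/mol at B3LYP-D3(BJ)/6-31G(d), 23.1 kcal/mol at B3LYP-D3(BJ)/def2-TZVP, 22.0 kcal/mol at PBE0-D3(BJ)/def2-TZVP and 24.2 kcal/mol at ωB97M-V/def2-TZVP. The blind forecast of 25.0 kcal/mol for the barrier in electronic energy above the complex of the two partners at ωB97M-V/def2-TZVP//B3LYP-D3(BJ)/def2-SVP in the gas phase came out 0.8 kcal/mol too high, which counts as a hit.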